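Which bonds have to be made and broken in `O=[C:4]([CH:1]=[N+:6]=[N-:7])[CH2:9]C(F)(F)F>>[N:7]#[N:6].O=[C:4]=[CH:1][CH2:9]C(F)(F)F`? C9-C1 forms, C9-C4 breaks and C1-N6 breaks: one bond made and two broken, all in the same step.

The step drawn here, read from left to right, is a Wolff rearrangement.

What does the reactant hold at these atoms? The molecule `[N-:7]=[N+:6]=[CH:1][C:4](=O)[CH2:9]C(F)(F)F` is an open chain of four carbons with no ring, a diazo ketone. C4 is the carbonyl carbon: it carries the oxygen by a double bond and has C1 and C9 as its two carbon neighbours. C1 bears one hydrogen and the diazo group, joined through a C1-N6 double bond. N6 carries the formal positive charge, and the terminal N7 carries the formal negative charge. C9 is a methylene carbon, and its other carbon neighbour is that of the trifluoromethyl group.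

What becomes of the two nitrogens? N6 and N7 leave as dinitrogen, `[N:7]#[N:6]`. Their N6-N7 bond is drawn double in the reactant and triple in this product, and the two formal charges are gone.

What is new in the carbon product? The molecule `O=[C:4]=[CH:1][CH2:9]C(F)(F)F` is a ketene. C4-C1 rises to a double bond, and C4 now bears two double bonds, one to the oxygen and one to C1. C1 bears its hydrogen and the new bond to C9. The methylene carbon C9 keeps its trifluoromethyl group, and no bond of that group changes.

How high is the barrier of this step, and how does it stand among its class?

Electronic energies in the gas phase, barriers from the reactant at its lowest located minimum; both levels on geometries from B3LYP-D3(BJ)/def2-SVP. At M06-2X/def2-TZVP this step's barrier is 40.8 kcal/mol, at ωB97M-V/def2-TZVP 36.8 kcal/mol: a move by -4.0 kcal/mol. The class's own record, 97 steps computed alike: a median move of -4.0 kcal/mol, eight of ten from -4.3 kcal/mol to -3.7 kcal/mol: this step lies inside that span. In eight of ten or more of these steps the class's median, added to the barrier at M06-2X/def2-TZVP, gave the barrier at ωB97M-V/def2-TZVP to within 0.3 kcal/mol: on a next step of the class computed alike allow for that much. Held against this step: the sum, 36.8 kcal/mol, lies 0.0 kcal/mol from the barrier at ωB97M-V/def2-TZVP, 36.8 kcal/mol: inside the allowance.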